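`C=CC[N+:6](=[CH2:2])[O-:5].C[C:3]#[CH:8]>>C=CC[N:6]1[CH2:2][C:3](C)=[CH:8][O:5]1`

`C=CC[N+:6](=[CH2:2])[O-:5].CCO[C:3]#[CH:8]>>C=CC[N:6]1[CH2:2][C:3](OCC)=[CH:8][O:5]1`

The two reactions shown share their class: either one, taken from left to right as drawn, is a 1,3-dipolar cycloaddition of a nitrone to an alkyne.

The single change between the two is the group on C3: a methyl group in the methyl member, and an ethoxy group, joined through its oxygen, in the ethoxy member. On the left-hand side of each reaction stand two molecules. One is the nitrone, the same in both members: N6 carries an allyl chain, a double bond to the methylene carbon C2, and O5, with a formal plus charge on N6 and a formal minus charge on O5. The other is a terminal alkyne, with a triple bond between C3 and C8 and a hydrogen on C8. On the right-hand side of each reaction stands one molecule, with a five-membered ring made up of N6, C2, C3, C8 and O5. Two bonds are new: C2-C3 and O5-C8. C2-N6 drops to a single bond, C3-C8 is a double bond on the right, and the formal charges on N6 and O5 are gone. The changed group sits directly on C3, an atom whose bonds change: on the left on an alkyne carbon, on the right on a ring carbon.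

Structures are not part of the comparison: reactants and products are those of B3LYP-D3(BJ)/def2-SVP, and so are the harmonic frequencies; either member's reaction energy is a difference between the separate, relaxed molecules of the two sides: right-hand side less left-hand side; lower means more negative or less positive, and a lower member is named only where the two differ by more than 1.0 kcal/mol; the reaction energies compared come from the single level B3LYP-D3(BJ)/def2-SVP, for the gas phase; a molecule's zero-point-corrected energy takes in, beside the electronic energy, the energy that its harmonic vibrations keep at absolute zero.

For the reaction energy in electronic energy the calculation returns -49.0 kcal/mol for the methyl member and -54.2 kcal/mol for the ethoxy member, so that the ethoxy member lies 5.2 kcal/mol lower.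

The reaction energies in the zero-point-corrected energy are -44.6 kcal/mol (the methyl member) and -50.1 kcal/mol (the ethoxy member); the difference comes to 5.5 kcal/mol, and the lower value belongs to the ethoxy member.

On paper, the ethoxy member's reaction forwards and the methyl member's backwards add up to an exchange, whose energy is the ethoxy member's reaction energy less the methyl member's.

The methyl member's reaction energy shifts by +4.4 kcal/mol between electronic energy and the zero-point-corrected energy; the ethoxy member's shifts by +4.1 kcal/mol; that takes the difference from -5.2 kcal/mol to -5.5 kcal/mol: a change of 0.3 kcal/mol.

For this class the count runs over 482 pairs, which draw on 461 reactions: a reaction energy shifts by 3.9 kcal/mol in the median, a difference by 0.2 kcal/mol (sizes only); eight in ten differences change by 0.4 kcal/mol at most; for the 315 pairs that can be ranked in electronic energy, the ranking in the zero-point-corrected energy is the same in 305, reversed in none and too close to call in 10; this pair was itself counted for the class.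

If a further pair from the class is to be judged, carry the difference in electronic energy over unchanged; eight times out of ten the difference in the zero-point-corrected energy lies within 0.4 kcal/mol of that; the ranking is kept in 305 of 315 ranked pairs; a difference changes by 0.2 kcal/mol in the median, a reaction energy on its own shifts by 3.9 kcal/mol: at least twice as much; whether the harmonic treatment is right in itself, these counts do not say.

Carried over unchanged, this pair's difference would be off by 0.3 kcal/mol, within the 0.4 kcal/mol allowed; the ethoxy member stays the lower member, in electronic energy and in the zero-point-corrected energy.

How often such an estimate holds was counted on some computed cases of the class; for further cases it may hold less often.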